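The question is which way round `[N-]=[N+]=Nc1ccccc1Cl` adds across the double bond of `C/C=C/[N+](=O)[O-]`, and what barrier each orientation has.

In the labelled azide `Clc1ccccc1[N:2]=[N+:5]=[N-:8]` the chlorophenyl ring sits on N2, N5 is the central nitrogen, and N8 is the terminal nitrogen and bears no substituent. The chlorine stands on the ring carbon next to the one bonded to N2. In the labelled alkene `C/[CH:4]=[CH:9]/[N+](=O)[O-]` a methyl group sits on C4 and a nitro group on C9, and these two carbons are joined by the double bond. A ring can close in two ways.

One pairing is drawn as `Clc1ccccc1[N:2]=[N+:5]=[N-:8].C/[CH:4]=[CH:9]/[N+](=O)[O-]>>C[C@@H:4]1[N:8]=[N:5][N:2](c2ccccc2Cl)[C@H:9]1[N+](=O)[O-]`: N2-C9 forms, N8-C4 forms, and the product is `C[C@@H]1N=NN(c2ccccc2Cl)[C@H]1[N+](=O)[O-]`. This is the nitro-bearing carbon at substituted nitrogen path. The other pairing is drawn as `Clc1ccccc1[N:2]=[N+:5]=[N-:8].C/[CH:4]=[CH:9]/[N+](=O)[O-]>>C[C@@H:4]1[N:2](c2ccccc2Cl)[N:5]=[N:8][C@H:9]1[N+](=O)[O-]`: N2-C4 forms, N8-C9 forms, and the product is `C[C@H:4]1[C@H:9]([N+](=O)[O-])[N:8]=[N:5][N:2]1c1ccccc1Cl`. This is the nitro-bearing carbon at terminal nitrogen path. Both products hold a ring of five atoms, with three nitrogens in a row and two carbons. On both paths C4-C9 drops to a single bond, and so does N2-N5. In one product the ring carbon with the nitro group is bonded to the nitrogen carrying the chlorophenyl ring; in the other, the ring carbon with the methyl group is.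

The forecaster reasoned that the nitro group would polarize the double bond and make C4 the electrophilic end. It mistakenly thought that the larger coefficient in the filled frontier orbital of the azide would lie on N8, though in an azide it lies on the substituted nitrogen, here N2. The forecaster judged that N8 would also reach a carbon more easily than the nitrogen with the ring. Pairing N8 with C4 should leave N2 to bond to C9. The forecaster expected the partial negative character at C9 to be stabilized by the nitro group. From its mistaken premise about the azide's orbital, the forecaster argued that the other pairing would force N8 onto C9 against the electronic bias. The forecaster expected that the nitro-bearing carbon at substituted nitrogen path would have the lower barrier, and it guessed a figure for the gap.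

Here the level is ωB97M-V/def2-TZVP//B3LYP-D3(BJ)/def2-SVP in the gas phase, energies are told in electronic energy and a barrier is measured from the separated molecules, save where something else is named. The blind forecast that the nitro-bearing carbon at substituted nitrogen path would have the lower barrier does not hold: the barrier in electronic energy above the separated molecules at ωB97M-V/def2-TZVP//B3LYP-D3(BJ)/def2-SVP in the gas phase on the nitro-bearing carbon at terminal nitrogen path, 15.0 kcal/mol, is lower than that on the nitro-bearing carbon at substituted nitrogen path, 16.4 kcal/mol. On the size of the gap, the blind forecast of 2.0 kcal/mol for the gap by which the nitro-bearing carbon at substituted nitrogen path would lie below the other, both barriers taken in electronic energy above the separated molecules at ωB97M-V/def2-TZVP//B3LYP-D3(BJ)/def2-SVP in the gas phase, came out 3.4 kcal/mol too large.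

Next come the two transition states. By bond order is meant the Wiberg bond order in the IAO basis, by charge the IAO charge, at B3LYP-D3(BJ)/def2-SVP. For the path to `C[C@@H:4]1[N:8]=[N:5][N:2](c2ccccc2Cl)[C@H:9]1[N+](=O)[O-]`, N2-C9 stands at 31% of its change in bond order at the transition state of the nitro-bearing carbon at substituted nitrogen path, and N8-C4 stands at 44% of its change in bond order. For the path to `C[C@H:4]1[C@H:9]([N+](=O)[O-])[N:8]=[N:5][N:2]1c1ccccc1Cl`, N2-C4 stands at 39% of its change in bond order at the transition state of the nitro-bearing carbon at terminal nitrogen path, and N8-C9 stands at 34% of its change in bond order. The transition state is early in both paths.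

Setting the two barriers side by side, the barrier in electronic energy above the separated molecules at ωB97M-V/def2-TZVP//B3LYP-D3(BJ)/def2-SVP in the gas phase of the nitro-bearing carbon at terminal nitrogen path lies 1.4 kcal/mol below that of the nitro-bearing carbon at substituted nitrogen path. The nitro-bearing carbon at terminal nitrogen path is favoured over the nitro-bearing carbon at substituted nitrogen path, of the paths computed.

What sets the two transition states apart? At the two ends of the azide chain, the two paths are about the same in the charge on N2 and the charge on N8, all at the transition state. The alkene carbons are the next place to look, and the calculation has there a charge of -0.08 e on C9 at the transition state of the nitro-bearing carbon at substituted nitrogen path and a charge of -0.10 e on C4. Beside these stand a charge of -0.13 e on C9 at the transition state of the nitro-bearing carbon at terminal nitrogen path and a charge of -0.06 e on C4.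

Going on to the products, the reaction energy in electronic energy between the separate, relaxed molecules of the two sides at ωB97M-V/def2-TZVP//B3LYP-D3(BJ)/def2-SVP in the gas phase on the nitro-bearing carbon at terminal nitrogen path, -29.6 kcal/mol, is higher than that on the nitro-bearing carbon at substituted nitrogen path, -34.2 kcal/mol. Finally, for the barriers, the barrier in electronic energy above the separated molecules at B3LYP-D3(BJ)/def2-SVP in the gas phase on the nitro-bearing carbon at substituted nitrogen path, 10.9 kcal/mol, and that on the nitro-bearing carbon at terminal nitrogen path, 10.5 kcal/mol, are about the same.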